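`C[C:4](=[O:8])[O:7][C@:5](C)(c1ccccc1)[CH3:2]`

H2-O8 has to form, H2-C2 has to break and C5-O7 has to break, and their heavy atoms carry these labels in the step as drawn: `C[C:4](=[O:8])[O:7][C@:5](C)(c1ccccc1)[CH3:2]>>C[C:4]([OH:8])=[O:7].C[C:5](c1ccccc1)=[CH2:2]`. The step drawn here, read from left to right, is an ester pyrolysis (syn elimination of an acid from a carboxylic or carbonic ester).

The reactant, `C[C:4](=[O:8])[O:7][C:5](C)([CH3:2])c1ccccc1`, is an acetate ester. Its carbonyl carbon C4 carries a methyl group, the carbonyl oxygen O8 and the ester oxygen O7. O7 links C4 to C5, and C5 bears a phenyl ring, a methyl group and the methyl carbon C2, one of whose hydrogens is H2. C5 itself carries no hydrogen. The product side holds two neutral molecules: acetic acid, `C[C:4](=[O:7])[OH:8]`, and the alkene isopropenylbenzene, `[CH2:2]=[C:5](C)c1ccccc1`. H2 passes from C2 to O8, and the new H2-O8 bond gives the acid its hydroxyl group. C5-O7 is lost, which parts the acid from the hydrocarbon. C2-C5 rises to a double bond, with C2 as the methylene end of the alkene. C4-O8 drops to a single bond and O7-C4 rises to a double bond; in acetic acid O7 is the carbonyl oxygen. At the transition state the reacting atoms H2, C2, C5, O7, C4 and O8 form a ring of six atoms.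

Electronic energies in the gas phase are used throughout; the geometries come from B3LYP-D3(BJ)/def2-SVP and stay the same at both levels; a reaction energy is the difference between the separate, relaxed molecules of the two sides. This step's reaction energy reads 17.6 kcal/mol at B3LYP-D3(BJ)/def2-SVP and 16.4 kcal/mol at ωB97M-V/def2-TZVP; that is a shift of -1.2 kcal/mol. Among the 220 steps counted for this class, shifts run from -3.3 kcal/mol to -0.9 kcal/mol in eight cases of ten, with a median of -2.0 kcal/mol; this step is among those counted and lies inside that span. With a further step of this class in hand, the class's rule gives its reaction energy at ωB97M-V/def2-TZVP as the one at B3LYP-D3(BJ)/def2-SVP less 2.0 kcal/mol, usually to within 1.3 kcal/mol, as far as that span reaches from the median; that margin is on the change of level alone. Applied to this step, the rule turns 17.6 kcal/mol into 15.6 kcal/mol (less 2.0 kcal/mol), against 16.4 kcal/mol at ωB97M-V/def2-TZVP, 0.8 kcal/mol away, inside the margin.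

How often such an estimate holds was counted on some computed cases of the class; for further cases it may hold less often.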